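What could a forecaster see here, and what could it not see? It had the structures, the bonds that change, the level and the medium; it had no number from the calculation. The drawing comes down to this: `C[Se@@:2](=[O:7])[CH2:9][CH:8](C#N)C#N>>C[Se:2][OH:7].N#C[C:8](C#N)=[CH2:9]`. As drawn, from left to right, this step is a selenoxide syn elimination.

Se2 carries a methyl group, the oxygen O7 and the methylene carbon C9. C9 is joined to C8, and C8 bears H8 and two cyano groups. Reading across the arrow, H8-O7 forms, H8-C8 breaks and C9-Se2 breaks, while C8-C9 rises to a double bond and Se2-O7 drops to a single bond. The methyl group stays on selenium in one product, and the two cyano groups stay on C8 in the other. None of this says how much energy the step needs, where the atoms stand at the saddle point, or what has become of each bond there.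

The forecaster reasoned that the two cyano groups on C8 would make H8 markedly acidic. It reasoned that the conjugated alkene should further lower the energy of the developing double bond. The forecaster assumed that the methyl group on selenium would bring no extra stabilisation on the leaving side. It argued that the oxygen should act as a good internal base and that the carbon-selenium bond should be long and weak. The forecaster concluded that the barrier should be clearly lower than for a case without the cyano groups. The forecaster expected an easy proton transfer to the oxygen, so H8 would still sit fairly close to C8 at the transition state. The forecaster thought that C9-Se2 would be stretched only modestly there, since much of its cleavage should come after the proton transfer. It concluded that the geometry should stand closer to the reactant than to the products, and that the transition state should be early.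

Is there a genuine saddle point to speak of? The optimised transition state has a single imaginary frequency of 1262i cm-1. Where does H8 stand there? The path opens with H8-C8 at 1.12 Å at the reactant end of the path and arrives at H8-C8 at 1.38 Å at the transition state. The forecast of 1.30 Å for H8-C8 proved 0.08 Å too short, which counts as a hit. And on the receiving side of the hydrogen? The structure has H8-O7 at 1.25 Å, against H8-O7 at 0.97 Å at the product end of the path. What of selenium and its carbon? The calculation takes that pair from C9-Se2 at 2.02 Å at the reactant end of the path to C9-Se2 at 2.12 Å at the transition state. The forecast of 2.25 Å for C9-Se2 proved 0.13 Å too long, which counts as a hit. A dihedral describes the reacting atoms, and the optimised structure holds an angle H8-C8-C9-Se2 of -11° at the transition state.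

Now the cost of reaching this structure. Any energy here needs its terms stated: energies are given in electronic energy at ωB97M-V/def2-TZVP//B3LYP-D3(BJ)/def2-SVP in the gas phase and a barrier is counted from the reactant at its lowest located minimum, unless something else is named. The calculation arrives at a barrier of 10.5 kcal/mol at ωB97M-V/def2-TZVP//B3LYP-D3(BJ)/def2-SVP in the gas phase, in electronic energy, above the reactant at its lowest located minimum. The blind forecast of 14.0 kcal/mol for the barrier in electronic energy above the reactant at its lowest located minimum at ωB97M-V/def2-TZVP//B3LYP-D3(BJ)/def2-SVP in the gas phase proved 3.5 kcal/mol too high. And what separates the two ends of the step? Next comes a 0.3 kcal/mol reaction energy at ωB97M-V/def2-TZVP//B3LYP-D3(BJ)/def2-SVP in the gas phase, in electronic energy, between the separate, relaxed molecules of the two sides.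

Lengths leave open how far each bond has travelled, and that question needs a measure. For that measure, bond orders are Wiberg bond orders in the IAO basis and charges are IAO charges, at B3LYP-D3(BJ)/def2-SVP. The two bonds to hydrogen stand with an H8-C8 bond order of 0.43 at the transition state and an H8-O7 bond order of 0.44. The bond order of C9-Se2 at the transition state, 0.77, is larger than that of H8-C8, 0.43. The carbon pair of the new alkene has a C8-C9 bond order of 1.08 at the transition state. Does the charge shift on the atoms at the other end? The oxygen carries -0.85 e on O7 at the reactant end of the path and then -0.71 e on O7 at the transition state. The selenium carries 1.09 e on Se2 at the reactant end of the path and then 0.97 e on Se2 at the transition state.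

Which atoms carry the motion across the saddle point? H8-C8 makes up 51% of the stretching of the three forming and breaking bonds in the imaginary mode, and H8-O7 makes up 48% of the stretching of the three forming and breaking bonds in the imaginary mode. C9-Se2 makes up 0% of the stretching of the three forming and breaking bonds in the imaginary mode. What of the sequence? The path runs in one stage, and along the path H8-C8 and H8-O7 change together. On the selenium side, along the path H8-C8 changes before C9-Se2. How do the three bonds compare in progress? H8-C8 stands at 48% of its change in bond order at the transition state, and H8-O7 stands at 47% of its change in bond order. C9-Se2 stands at 9% of its change in bond order. On average the three forming and breaking bonds stand at 35% of their change in bond order. The blind forecast that the transition state would be early holds: this is an early transition state.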